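Let us start with what the forecaster has on the board and what it lacks. It has the two drawn reactants, the drawn product, the list of bonds that change, and the question. It has no geometry and no energy from any calculation.

We name the molecules before anything else: partner A is `[CH2:3]=[CH:4]/[CH:6]=[CH:5]/OC`, which bears C3, C4, C5 and C6, and partner B is `C/[CH:2]=[CH:1]/C#N`, which bears C1 and C2. Reading the drawings, the methoxy group stands on C5, at one terminus of the four-carbon chain, and C3 at the other terminus is a plain methylene end. In partner B, C1 carries the cyano group and C2 carries a methyl group. The ring of the product closes through two new bonds: C3-C1 forms and C5-C2 forms. Inside the chain, C3-C4 drops to a single bond, C6-C5 drops to a single bond, and C4-C6 rises to a double bond. C1-C2 drops to a single bond as well. The reacting atoms make up a ring of six atoms at the saddle point, and the arrangement asked about is the exo one.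

Now the reasoning from the structures alone. The forecaster reasoned that the methoxy group pushes electron density toward the remote terminus C3. It reasoned that the cyano group puts the better accepting site of partner B on C2. The forecaster judged the pairing asked about to be the electronically mismatched one, and it expected the barrier to be pushed up on that ground. The methyl group on C2 was thought to add a further cost. With both molecules activated but poorly paired, the forecaster expected a barrier of middling height.

On the lengths, the forecaster argued from substitution. It reasoned that C3-C1 joins an unsubstituted terminus to a carbon bearing only the compact cyano group, so that this contact should be the shorter one at the saddle point. It reasoned that C5-C2 joins two substituted carbons, and that this contact should be noticeably longer. As for the look of the saddle point, the forecaster expected a central transition state.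

So we turn to the optimised structure, and we take the bonds one at a time. At the methylene end, the saddle point has C3-C1 at 2.28 Å at the transition state. The forecast of 2.20 Å for C3-C1 came out 0.08 Å too short, which counts as a hit. At the methoxy end, the same structure shows C5-C2 at 2.18 Å. For this second contact, the forecast of 2.45 Å for C5-C2 came out 0.27 Å too long. Set side by side, C5-C2 at the transition state, 2.18 Å, is shorter than C3-C1, 2.28 Å. The forecast that C3-C1 would be the shorter contact does not hold.

How far have the bonds come at this point? We need a convention before we answer: charges are IAO charges and bond orders are Wiberg bond orders in the IAO basis, at B3LYP-D3(BJ)/def2-SVP. By that count, C3-C1 stands at 36% of its change in bond order at the transition state, and C5-C2 stands at 39% of its change in bond order. The backbone at the same point carries a bond order of 1.50 for C3-C4, a bond order of 1.38 for C6-C5 and a bond order of 1.41 for C4-C6. Across the new contacts, the two forming bonds have made 38% of their change in bond order on average. On where the saddle point lies along the way, the blind forecast that the transition state would be central does not hold: this is an early transition state.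

Which way does charge move between the two molecules? In the computed orbitals, the gap from the HOMO of partner B to the LUMO of partner A at B3LYP-D3(BJ)/def2-SVP, 7.0 eV, is larger than the gap from the HOMO of partner A to the LUMO of partner B at B3LYP-D3(BJ)/def2-SVP, 4.2 eV. In the charges, partner A has given up 0.12 e of charge at the transition state.

Only the height of the climb is left on our board, and for that we fix how energies are quoted: the level is ωB97X-D/def2-TZVP//B3LYP-D3(BJ)/def2-SVP in the gas phase and the energies are given in electronic energy, unless something else is named; a barrier is counted from the separated molecules. The calculation finds a barrier in electronic energy above the separated molecules at ωB97X-D/def2-TZVP//B3LYP-D3(BJ)/def2-SVP in the gas phase that comes to 23.1 kcal/mol. Against that number, the blind forecast of 21.5 kcal/mol for the barrier in electronic energy above the separated molecules at ωB97X-D/def2-TZVP//B3LYP-D3(BJ)/def2-SVP in the gas phase came out 1.6 kcal/mol too low, which counts as a hit.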